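The reactant `C=C(N)[N:3](N)[CH:5](C)[NH2:4]` is built around one saturated carbon, C5. It carries a methyl group, the hydrogen H5, the amino nitrogen N4 and the nitrogen N3. N3 in turn bears an amino group of its own and a vinyl carbon that holds a further amino group. The products are `C=C(N)/[N+:3](N)=[C-:5]/C` and ammonia, `[NH3:4]`. Three bonds are redrawn. C5-H5 breaks, C5-N4 breaks, and N4-H5 forms, so both departing partners leave from one carbon and recombine with each other. The reacting atoms C5, N4 and H5 make up a ring of three atoms at the transition state. In the drawn product C5 keeps only its methyl group and N3, with a formal negative charge on C5 and a formal positive charge on N3, and C5-N3 rises to a double bond.

The forecaster reasoned that an amino group still bound to its carbon would be a poor acceptor for H5. It thought that the nitrogen would accept H5 readily only once the link to C5 had lengthened. The forecaster argued that N3 could feed electron density into C5 while N4 departs, so that C5 would then be willing to release H5. It therefore expected the carbon-nitrogen bond to stretch first and the hydrogen to migrate in a second, shorter phase through a single saddle point. The forecaster held that the product would be carbene-like and would lie above the reactant, so the transition state should resemble the product. The forecaster judged that expelling ammonia from one carbon would be costly, and it expected the donation from N3 to temper that cost.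

Two conventions are needed for the walk along the path: bond orders are Wiberg bond orders in the IAO basis, and the level is B3LYP-D3(BJ)/def2-SVP in the gas phase and the energies are given in electronic energy, unless something else is named; a barrier is counted from the minimum at the reactant end of the path. The place to look at the start of the stretch is the triangle of C5, N4 and H5, where the calculation gives the following positions: 3% into the stretch of the path in which the bonds change, the electronic energy at B3LYP-D3(BJ)/def2-SVP in the gas phase stands at 35.2 kcal/mol above the minimum at the reactant end of the path; N4-H5 is 2.30 Å long (bond order 0.00), C5-H5 is 1.10 Å long (0.94), C5-N4 is 1.98 Å long (0.79). The next thing to ask is how high the top of the path stands. The calculation gives a barrier of 68.8 kcal/mol in electronic energy above the minimum at the reactant end of the path at B3LYP-D3(BJ)/def2-SVP in the gas phase. With the second functional on the same geometries it gives a barrier of 74.3 kcal/mol in electronic energy above the minimum at the reactant end of the path at ωB97M-V/def2-TZVP//B3LYP-D3(BJ)/def2-SVP in the gas phase. On the height, the blind forecast of 65.0 kcal/mol for the barrier in electronic energy above the minimum at the reactant end of the path at B3LYP-D3(BJ)/def2-SVP in the gas phase came out 3.8 kcal/mol too low.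

Where along the stretch does this top lie? According to the calculation, the transition state comes at 41% of the stretch of the path in which the bonds change. On its position, the blind forecast that the transition state would be late does not hold: judged by how far the bond changes have come, the transition state is early. How far has each bond come there? By the computed bond orders, at the transition state, C5-H5 is less advanced than C5-N4, and C5-H5 and N4-H5 are about equally far along at the transition state. The halfway marks of the two breaking bonds follow: C5-N4 is half changed at 38% of the stretch of the path in which the bonds change, and C5-H5 is half changed at 46% of that stretch. On the sequence, the blind forecast that C5-N4 would change before C5-H5 along the path has the numbers leaning for it: they put C5-N4 ahead, though not by enough on every measure for a firm call. On the shape of the path, the forecast that the path would run in two stages does not hold: along the path the bonds change in one stage.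

What remains is the product end, where the question is whether ammonia stands as a molecule of its own beside C5. There the calculation gives: 99% into the stretch of the path in which the bonds change, the electronic energy at B3LYP-D3(BJ)/def2-SVP in the gas phase stands at 46.6 kcal/mol above the minimum at the reactant end of the path; N4-H5 is 1.03 Å long (bond order 0.89), C5-H5 is 2.08 Å long (0.05), C5-N4 is 2.66 Å long (0.05).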